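Seeing `C=[C:2]([CH:4]=O)/[C:1](N)=[N:8]/N` next to `C=[C:2]=[C:1](N)[N:8](N)[CH:4]=O`, the forecaster thought of a formyl group hopping from carbon to nitrogen. As drawn, the formyl carbon C4 sits on C2, and C2 is joined through C1 to N8. C2-C4 breaks and C4-N8 forms, while C1-N8 drops to a single bond and C1-C2 rises to a double bond. C2 already carries a methylene group, so the product has two double bonds meeting at C2. The reacting atoms C2, C1, N8 and C4 make a ring of four atoms at the transition state.

On the barrier, the forecaster reasoned that a formyl carbon should migrate more readily than an alkyl carbon, since it could take up the lone pair of N8 directly. It reasoned that the two amino groups would make N8 a fair nucleophile toward C4. Against that, the forecaster argued that the small ring, the interrupted conjugation of the backbone and the cumulated product should all cost energy. The forecaster concluded that these effects would partly offset one another in the barrier.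

On geometry, the forecaster pictured C4 bridging the two ends, with both partial bonds expected to be stretched. It reasoned that the breaking bond should be slightly the longer of the two. On position, the forecaster thought bond making and bond breaking would run fairly evenly. It reasoned that the energy cost of the product would pull the saddle point one way and that the electrophilic help at C4 would pull it back, so its guess was a central transition state.

Now the calculation, geometry to start with. For reference, the starting structure has a C2-C4 distance of 1.50 Å at the reactant end of the path, and the finished new bond shows a C4-N8 distance of 1.37 Å at the product end of the path. The optimised saddle point has a C4-N8 distance of 1.52 Å at the transition state. The forecast of 1.95 Å for C4-N8 was 0.43 Å too long. The other partial bond comes out as a C2-C4 distance of 2.25 Å. For this length, the forecast of 2.05 Å for C2-C4 was 0.20 Å too short. The saddle point carries a single imaginary frequency of 203i cm-1, and of the stretching of the two forming and breaking bonds in the imaginary mode, C2-C4 makes up 98%.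

Note on conventions for what comes next: bond orders are Wiberg bond orders in the IAO basis and charges are IAO charges, at B3LYP-D3(BJ)/def2-SVP. The computed structure has C4-N8 with a bond order of 0.81 at the transition state and C2-C4 with a bond order of 0.34. The backbone shows C1-C2 with a bond order of 1.13 and C1-N8 with a bond order of 1.32. For C2 the charges are -0.06 e on C2 at the reactant end of the path and -0.31 e on C2 at the transition state. In terms of progress, C4-N8 has covered 69% of the way to its product bond order, and C2-C4 has covered 68% of the way to its product bond order. Averaged, the two forming and breaking bonds have made 68% of their change in bond order on average. As to where the saddle point lies on the path, the blind forecast that the transition state would be central does not hold: this is a late transition state.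

Energies last. Convention: energies are given in electronic energy at ωB97M-V/def2-TZVP//B3LYP-D3(BJ)/def2-SVP in the gas phase, unless something else is named, and a barrier is counted from the minimum at the reactant end of the path. From one end to the other the calculation finds a reaction energy in electronic energy between the minima at the two ends of the path at ωB97M-V/def2-TZVP//B3LYP-D3(BJ)/def2-SVP in the gas phase that comes to 17.7 kcal/mol. The climb to the saddle point is a 51.4 kcal/mol barrier in electronic energy above the minimum at the reactant end of the path at ωB97M-V/def2-TZVP//B3LYP-D3(BJ)/def2-SVP in the gas phase. The blind forecast of 38.0 kcal/mol for the barrier in electronic energy above the minimum at the reactant end of the path at ωB97M-V/def2-TZVP//B3LYP-D3(BJ)/def2-SVP in the gas phase was 13.4 kcal/mol too low.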